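Before any claim about this step, one has to know what is drawn: `CC(C)(C)[C@@H]1C[C@:4]2(C)[N:8]=[CH:7][C@H:2]1[N:1]=[N:9]2>>CC(C)(C)[C@@H]1C[C:4](C)=[N:8][CH:7]=[CH:2]1.[N:1]#[N:9]`.

The forecaster thought of dinitrogen before anything else, as the most stable small molecule imaginable. It reasoned that the loss of such a molecule would make the step strongly downhill. It concluded that a strongly downhill step should have an early transition state. The forecaster pictured a nitrogen-nitrogen unit only partly tightened toward a triple bond and a ring not yet flat.

What else can be read from the drawing? N1 and N9 are doubly bonded to each other and bridge C2 and C4. Two bonds break, C4-N9 and N1-C2. N9-N1 becomes the triple bond of dinitrogen, C4-N8 rises to a double bond, C2-C7 rises to a double bond, and C7-N8 drops to a single bond. Are the two breaking bonds alike? C4 carries a methyl group and is bonded to N8, while C2 bears one hydrogen and is bonded to the ring carbon that holds the tert-butyl group.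

The forecaster reasoned that stretching C4-N9 would let lone-pair density from N8 flow onto C4, which is probably mistaken, since that lone pair lies in the plane of the imine and is poorly aligned with the breaking bond. It judged C4 to be the more substituted and more polarizable centre. The forecaster concluded that C4-N9 should be the longer of the two at the saddle point. Both bonds were expected to be moderately stretched. The forecaster expected the gain of conjugation and of a triple bond to ease the barrier.

The step drawn here, read from left to right, is a retro-Diels-Alder loss of dinitrogen from the bicyclic adduct of an azine and an alkene.

The drawing stops there. It cannot give the stretch of the bonds at the top of the path, the height of that top, or the distance the bonds have travelled by then. Each of these three questions needs a number of its own.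

What is the starting point for the stretch? The optimised reactant has C4-N9 measuring 1.52 Å at the reactant end of the path and N1-C2 measuring 1.51 Å. The saddle point of the calculation then has C4-N9 measuring 1.80 Å at the transition state. The forecast of 2.15 Å for C4-N9 was 0.35 Å too long. The same structure has N1-C2 measuring 1.84 Å. The forecast of 2.00 Å for N1-C2 was 0.16 Å too long. Side by side, C4-N9 at the transition state, 1.80 Å, is shorter than N1-C2, 1.84 Å.

What does it cost to reach that structure? An energy needs its terms stated: barriers are counted from the minimum at the reactant end of the path; unless something else is named they are given in electronic energy, in the gas phase, at ωB97M-V/def2-TZVP//B3LYP-D3(BJ)/def2-SVP. Where do the two ends of the path lie relative to each other? The calculation separates them by a -36.2 kcal/mol reaction energy in electronic energy between the minima at the two ends of the path at ωB97M-V/def2-TZVP//B3LYP-D3(BJ)/def2-SVP in the gas phase. A sceptic next asks how high the saddle point stands with each functional and each basis set. The barrier in electronic energy above the minimum at the reactant end of the path in the gas phase, always with the saddle point and the minima on both sides as optimised at B3LYP-D3(BJ)/def2-SVP, comes to 6.8 kcal/mol at B3LYP-D3(BJ)/def2-SVP, 8.9 kcal/mol at M06-2X/def2-TZVP, 10.2 kcal/mol at PBE0-D3(BJ)/def2-SVP, 9.3 kcal/mol at PBE0-D3(BJ)/def2-TZVP and 10.2 kcal/mol at ωB97M-V/def2-TZVP. The blind forecast of 18.0 kcal/mol for the barrier in electronic energy above the minimum at the reactant end of the path at ωB97M-V/def2-TZVP//B3LYP-D3(BJ)/def2-SVP in the gas phase was 7.8 kcal/mol too high.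

Which end of the path does the saddle point resemble? Lengths alone leave that open, and a measure of bonding has to be brought in. The charges are IAO charges and the bond orders are of Wiberg's kind, in the IAO basis, at B3LYP-D3(BJ)/def2-SVP. What remains of the two breaking bonds at the top? The calculated structure shows C4-N9 with a bond order of 0.57 at the transition state and N1-C2 with a bond order of 0.57. The departing nitrogen pair shows N9-N1 with a bond order of 2.33. The remaining ring bonds come out as C4-N8 with a bond order of 1.24, C2-C7 with a bond order of 1.25 and C7-N8 with a bond order of 1.58.

How far has each breaking bond travelled? C4-N9 has covered 37% of the way to its product bond order, and N1-C2 has covered 39% of the way to its product bond order. The two breaking bonds have made 38% of their change in bond order on average. Do the two move as a pair? Along the path N1-C2 and C4-N9 change together, and the calculation assigns a synchronicity of 0.99 at the transition state. Along the path the bonds change in one stage. That leaves the position of the saddle point on the path. The blind forecast that the transition state would be early holds: the transition state is early.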